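The frontier orbitals of the two reacting molecules open the analysis of `COC[S-:1].CC(=O)OC[S:3][S:9]C>>COC[S:1][S:9]C.CC(=O)OC[S-:3]`, in which partner A is `COC[S-:1]`, which bears S1, and partner B is `C[S:9][S:3]COC(C)=O`, which bears S3 and S9. Partner A has the HOMO of partner A at -5.1 eV at B3LYP-D3(BJ)/ma-def2-SVP (with p functions on hydrogen) and the LUMO of partner A at 0.5 eV at B3LYP-D3(BJ)/ma-def2-SVP (with p functions on hydrogen). Partner B has the HOMO of partner B at -6.8 eV at B3LYP-D3(BJ)/ma-def2-SVP (with p functions on hydrogen) and the LUMO of partner B at -1.1 eV at B3LYP-D3(BJ)/ma-def2-SVP (with p functions on hydrogen). Which filled orbital lies closer to which empty one? The gap from the HOMO of partner A to the LUMO of partner B at B3LYP-D3(BJ)/ma-def2-SVP (with p functions on hydrogen), 3.9 eV, is smaller than the gap from the HOMO of partner B to the LUMO of partner A at B3LYP-D3(BJ)/ma-def2-SVP (with p functions on hydrogen), 7.3 eV. As drawn, from left to right, this step is a thiol-disulfide exchange, in which a thiolate attacks one sulfur of a disulfide and the other sulfur leaves as a thiolate. This calculation treats one thiolate anion and one disulfide in a continuum model of the solvent, with no explicit solvent molecule and with no thiol or added base.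

The drawn structures define the bonding changes. In partner A, S1 carries the formal negative charge and is attached to a methylene carbon that bears a methoxy group. In partner B, S9 carries a methyl group, while S3 is attached to a methylene carbon that bears the oxygen of an acetate group. S1-S9 forms and S9-S3 breaks, and on the product side the formal negative charge stands on S3. How long are these two bonds at the saddle point, how far has each changed there, and how much charge has passed between the partners?

The disulfide bond of partner B starts with S9-S3 at 2.12 Å at the reactant end of the path. The saddle-point structure has 2.50 Å for S1-S9 and 2.47 Å for S9-S3 at the transition state, along with an angle S1-S9-S3 of 176° at the transition state. The new disulfide bond ends with S1-S9 at 2.09 Å at the product end of the path. In what follows, charges are IAO charges and bond orders are Wiberg bond orders in the IAO basis, at B3LYP-D3(BJ)/ma-def2-SVP (with p functions on hydrogen). By this measure, S1-S9 has made 44% of its change in bond order at the transition state, and S9-S3 has made 47% of its change in bond order. The saddle point is central, with a synchronicity of 0.97 at the transition state.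

Which partner gives up electrons on the way to this point? Partner A has given up 0.53 e of charge at the transition state, and partner B has taken up 0.53 e of charge at the transition state. The attacking sulfur goes from a charge of -0.81 e on S1 at the reactant end of the path to a charge of -0.43 e on S1 at the transition state. The departing sulfur goes from a charge of -0.04 e on S3 at the reactant end of the path to a charge of -0.37 e on S3 at the transition state.

How high is the barrier to this structure, and how does its height vary with the functional? What follows is electronic energy at B3LYP-D3(BJ)/def2-TZVP on geometries from B3LYP-D3(BJ)/ma-def2-SVP (with p functions on hydrogen) in a conductor-like polarizable continuum model of water, with each barrier counted from the complex of the two partners, wherever nothing else is named; the geometries were optimised in that medium too. In the calculation, keeping the structures of the saddle point and of the minima on both sides as B3LYP-D3(BJ)/ma-def2-SVP (with p functions on hydrogen) gave them, the barrier in electronic energy above the complex of the two partners in a conductor-like polarizable continuum model of water is 1.9 kcal/mol at B3LYP-D3(BJ)/ma-def2-SVP (with p functions on hydrogen), 4.6 kcal/mol at PBE0-D3(BJ)/def2-TZVP, 9.1 kcal/mol at ωB97M-V/def2-TZVP, 9.5 kcal/mol at ωB97X-D/def2-TZVP and 3.6 kcal/mol at B3LYP-D3(BJ)/def2-TZVP. Where does the step end? The computed profile arrives at a reaction energy that comes to -4.2 kcal/mol between the minima at the two ends of the path, in electronic energy at B3LYP-D3(BJ)/def2-TZVP//B3LYP-D3(BJ)/ma-def2-SVP (with p functions on hydrogen) in a conductor-like polarizable continuum model of water.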